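`C[C:8]1=[CH:7][CH:4]=[CH:6][CH2:2][S:10](=O)(=O)[CH2:9]1`

Two methylene groups, at C2 and C9, flank the sulfonyl sulfur S10 in the reaction `C[C:8]1=[CH:7][CH:4]=[CH:6][CH2:2][S:10](=O)(=O)[CH2:9]1>>C[C:8](/[CH:7]=[CH:4]\[CH:6]=[CH2:2])=[CH2:9].O=[S:10]=O`. As drawn, from left to right, this step is a cheletropic loss of sulfur dioxide from a 2,7-dihydrothiepine 1,1-dioxide to a hexa-1,3,5-triene whose middle double bond is cis along the chain. The reactant is a seven-membered ring of six carbons and one sulfur. S10 carries two oxo oxygens, and C2 and C9 are its only other neighbours. The one carbon neighbour of C2 is C6, which is double-bonded to C4. The one carbon neighbour of C9 is C8, which bears the molecule's single methyl group and is double-bonded to C7. A methyl group therefore stands next to C9, while C6 carries a hydrogen and no substituent. Two molecules stand on the product side. One is sulfur dioxide, made up of S10 and its two oxygens, with no bond to carbon. The other is an open chain of six carbons, running C2, C6, C4, C7, C8, C9, with methylene ends at C2 and C9 and the methyl group on C8. C2-S10 breaks, and C9-S10 breaks. No new bond joins atoms that were apart in the reactant. C2-C6 rises to a double bond, C4-C7 rises to a double bond, and C8-C9 rises to a double bond. C6-C4 drops to a single bond, and C7-C8 drops to a single bond. The geometries come from B3LYP-D3(BJ)/def2-SVP and stay the same at both levels; all energies are electronic energies in the gas phase; each reaction energy is taken between the separate, relaxed molecules of the two sides. From B3LYP/def2-SVP to B3LYP-D3(BJ)/def2-SVP this step's reaction energy goes from 6.3 kcal/mol to 15.6 kcal/mol: a shift of +9.3 kcal/mol. Among the 137 steps counted for this class, the same change of level shifts the reaction energy by +8.9 kcal/mol in the median, by +8.4 kcal/mol to +9.9 kcal/mol in eight of ten; among those counted, this step lies inside that span. For a further step in this class, add 8.9 kcal/mol to its reaction energy at B3LYP/def2-SVP to estimate the one at B3LYP-D3(BJ)/def2-SVP, allowing 1.0 kcal/mol, that span's farthest reach from its median; what the margin covers is the shift's spread among the counted steps, not the error of either level. On this step: 6.3 kcal/mol plus 8.9 kcal/mol gives 15.2 kcal/mol, against 15.6 kcal/mol at B3LYP-D3(BJ)/def2-SVP, a gap of 0.4 kcal/mol, inside the margin. On the same geometries the more reliable ωB97M-V/def2-TZVP gives this step a reaction energy of +23.7 kcal/mol.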